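How high is the barrier of this step, and how far does that number differ from one level of theory to another?

Let us begin with the drawing: `c1cc([C:6](=[O:2])[CH2:8][B:9]2OCCCO2)ccn1>>c1cc([C:6]([O:2][B:9]2OCCCO2)=[CH2:8])ccn1`. On the left, C8 is a methylene carbon with two neighbours that concern us. It carries B9, and it is joined to C6, the carbonyl carbon, whose oxygen is O2. C6 also bears a pyridine ring. The boron ring has six atoms as drawn, with two oxygens and three carbons beside the boron, and it stays intact on both sides of the arrow.

On the right, B9 is bonded to O2, and C8 is a terminal methylene group joined by a double bond to C6, which still bears the pyridine ring. So B9-O2 forms and B9-C8 breaks; C8-C6 rises to a double bond and C6-O2 drops to a single bond.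

As drawn, from left to right, this step is a 1,3-shift of boron from carbon to oxygen in an alpha-boryl ketone.

Three things are open now. How high does the saddle point stand above the reactant? What do other levels give for that barrier? And how far does each of them differ from the level of the geometry? The saddle point and the minima on both sides were optimised at B3LYP-D3(BJ)/def2-SVP, and every other level here is a single point on those geometries.

The level is B3LYP-D3(BJ)/def2-SVP in the gas phase, the energies are given in electronic energy and a barrier is counted from the reactant at its lowest located minimum, unless something else is named. For this step, the calculation gives a 28.9 kcal/mol barrier at B3LYP-D3(BJ)/def2-SVP in the gas phase, in electronic energy, above the reactant at its lowest located minimum. The first single point brings a 28.7 kcal/mol barrier at M06-2X/6-311+G(d,p)//B3LYP-D3(BJ)/def2-SVP in the gas phase, in electronic energy, above the reactant at its lowest located minimum. The second single point yields a 26.2 kcal/mol barrier at PBE0-D3(BJ)/def2-SVP//B3LYP-D3(BJ)/def2-SVP in the gas phase, in electronic energy, above the reactant at its lowest located minimum.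

What of the two ends of the path, reactant and product? Their difference comes out as a reaction energy of -10.9 kcal/mol at B3LYP-D3(BJ)/def2-SVP in the gas phase, in electronic energy, between the reactant and the product, each at its lowest located minimum. The first single point has a reaction energy of -11.4 kcal/mol at M06-2X/6-311+G(d,p)//B3LYP-D3(BJ)/def2-SVP in the gas phase, in electronic energy, between the reactant and the product, each at its lowest located minimum. The second has a reaction energy of -9.3 kcal/mol at PBE0-D3(BJ)/def2-SVP//B3LYP-D3(BJ)/def2-SVP in the gas phase, in electronic energy, between the reactant and the product, each at its lowest located minimum.

Now for the barrier at each single point against the geometry's own level, in the same order. From B3LYP-D3(BJ)/def2-SVP to M06-2X/6-311+G(d,p)//B3LYP-D3(BJ)/def2-SVP the barrier, counted from the reactant at its lowest located minimum, moves by 0.2 kcal/mol: the two values count as about the same; both barriers are in electronic energy in the gas phase. Turning to the second single point, from B3LYP-D3(BJ)/def2-SVP to PBE0-D3(BJ)/def2-SVP//B3LYP-D3(BJ)/def2-SVP the barrier, counted from the reactant at its lowest located minimum, falls by 2.7 kcal/mol; both barriers are in electronic energy in the gas phase.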